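In `C[C:3](=O)/[C:8](N)=[CH:4]\[C:6](N)=O>>C[C:3](=O)[C:6](N)=O.N[C:8]#[CH:4]` the bond to be made is C6-C3, and the bonds to be broken are C6-C4 and C3-C8. What is called its class here: steps of two public data sets, computed anew, whose bonds form, break and change in order between the same elements and in the same pattern as this one's.

The starting molecule, `C[C:3](=O)/[C:8](N)=[CH:4]\[C:6](N)=O`, is a chain of five carbons with one carbon-carbon double bond, C8-C4. At one end of the chain, a methyl group sits on the ketone carbon C3. At the other end, C6 is the carbon of a primary amide group. C8 carries an amino group and is bonded to C3 and C4. C4 carries one hydrogen and is bonded to C6. As drawn, C3 and C6 stand on the same side of the double bond, cis to each other, and the amino group on C8 and the hydrogen on C4 stand on the other side. All four reacting atoms are carbon, and every molecule in the reaction is neutral as drawn.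

C6 leaves C4 and goes onto C3, and C3 parts from C8. C3 keeps its oxygen and its methyl group, and C6 keeps its oxygen and its amino group. No hydrogen changes its place in the drawn structures. At the saddle point, C3, C8, C4 and C6 form a ring of four atoms.

One molecule gives two. In `C[C:3](=O)[C:6](N)=O` the new bond is C6-C3, which joins the ketone carbon directly to the amide carbon. In `[CH:4]#[C:8]N`, an ynamine, C8-C4 is a triple bond, where the reactant has a double bond; C8 bears the amino group and C4 its one hydrogen.

Electronic energies in the gas phase, barriers from the minimum at the reactant end of the path; both levels on geometries from B3LYP-D3(BJ)/def2-SVP. This step's barrier is 99.3 kcal/mol at B3LYP/def2-SVP and 98.6 kcal/mol at B3LYP-D3(BJ)/def2-SVP: it moves by -0.7 kcal/mol. In its class, 64 steps computed alike, the same change comes to -0.1 kcal/mol in the median and to between -0.8 kcal/mol and +0.5 kcal/mol in eight of ten: this step lies inside that span. A small median move, -0.1 kcal/mol: what counts on a next step of this class computed alike is the allowance, 0.7 kcal/mol around the barrier at B3LYP/def2-SVP with the median added: it held in eight of ten or more of these steps. For this step the sum is 99.2 kcal/mol and the barrier at B3LYP-D3(BJ)/def2-SVP 98.6 kcal/mol: 0.6 kcal/mol apart, within the allowance; with nothing added the two barriers lie 0.7 kcal/mol apart; this step is itself among the 64 steps counted.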